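Draw the two partners side by side and start with what hangs on each reacting atom. In `Cc1cccc([C:3]#[N+:7][S-:5])c1` the three-atom chain runs C3, N7, S5: C3 carries an aryl ring with a methyl group on it, N7 bears the formal plus charge, and S5 at the far end bears the formal minus charge with nothing else attached. In `[CH2:1]=[CH:2]OC` the two alkene carbons differ: C2 carries the methoxy group and one hydrogen, while C1 is a bare methylene end. A chemist planning this ring sees two ways to line these up.

Either way the product is a five-membered ring with sulfur and nitrogen side by side. On the path called substituted carbon at sulfur, C3-C1 forms and S5-C2 forms, C3-N7 drops from a triple to a double bond, and C1-C2 drops to a single bond. The methoxy carbon is then bonded to sulfur in `CO[C@H:2]1[CH2:1][C:3](c2cccc(C)c2)=[N:7][S:5]1`. On the path called substituted carbon at carbon, C3-C2 forms and S5-C1 forms, C3-N7 drops from a triple to a double bond, and C2-C1 drops to a single bond. The methoxy carbon then sits next to the aryl-bearing carbon in `CO[C@@H]1CSN=C1c1cccc(C)c1`, and the methylene carbon is bonded to sulfur.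

Which pairing should one bet on from the structures alone? The forecaster reasoned that the oxygen lone pair would push electron density toward C1 and make it the nucleophilic carbon. It reasoned that C3 would be the electrophilic end and that sulfur would be the soft, electron-rich end. The forecaster argued that this should pair C1 with C3 and C2 with S5. It thought that the polarisable sulfur would sit well against the positive character on C2 on that path. The forecaster judged that the opposite pairing would be an electronic mismatch and would force the aryl and methoxy groups near each other. The forecaster expected that the substituted carbon at sulfur path would have the clearly lower barrier, and it judged that the gap would be clear rather than marginal.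

Unless something else is named, an energy here is an electronic energy at ωB97M-V/def2-TZVP on geometries from B3LYP-D3(BJ)/def2-SVP in the gas phase, and a barrier is counted from the separated molecules. On the two barriers, the blind forecast that the substituted carbon at sulfur path would have the lower barrier holds: the barrier in electronic energy above the separated molecules at ωB97M-V/def2-TZVP//B3LYP-D3(BJ)/def2-SVP in the gas phase on the substituted carbon at carbon path, 13.6 kcal/mol, is higher than that on the substituted carbon at sulfur path, 9.4 kcal/mol. The blind forecast of 4.0 kcal/mol for the gap by which the substituted carbon at sulfur path would lie below the other, both barriers taken in electronic energy above the separated molecules at ωB97M-V/def2-TZVP//B3LYP-D3(BJ)/def2-SVP in the gas phase, came out 0.2 kcal/mol too small, which counts as a hit.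

What do the two saddle points look like? Bond orders are Wiberg bond orders in the IAO basis, at B3LYP-D3(BJ)/def2-SVP. Take the path with sulfur on the methoxy carbon, where the optimised structure has 2.23 Å for C3-C1 and 3.00 Å for S5-C2 at the transition state of the substituted carbon at sulfur path. C3-C1 has made 29% of its change in bond order, and S5-C2 has made 18% of its change in bond order. Then take the path with sulfur on the methylene carbon, where the optimised structure shows 2.19 Å for C3-C2 and 2.65 Å for S5-C1 at the transition state of the substituted carbon at carbon path. C3-C2 has made 34% of its change in bond order, and S5-C1 has made 31% of its change in bond order. As for where each saddle point sits along its path, the transition state is early in both paths.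

Setting the two routes against each other, the substituted carbon at sulfur path is favoured over the substituted carbon at carbon path, of the paths computed, and the barrier in electronic energy above the separated molecules at ωB97M-V/def2-TZVP//B3LYP-D3(BJ)/def2-SVP in the gas phase of the substituted carbon at carbon path lies 4.2 kcal/mol above that of the substituted carbon at sulfur path. Both products come from the same starting pair, and for them the reaction energy in electronic energy between the separate, relaxed molecules of the two sides at ωB97M-V/def2-TZVP//B3LYP-D3(BJ)/def2-SVP in the gas phase on the substituted carbon at sulfur path, -50.0 kcal/mol, is lower than that on the substituted carbon at carbon path, -46.8 kcal/mol. The same two saddle points also have a second pair of barriers: the barrier in electronic energy above the separated molecules at B3LYP-D3(BJ)/def2-SVP in the gas phase on the substituted carbon at sulfur path, 4.0 kcal/mol, is lower than that on the substituted carbon at carbon path, 8.4 kcal/mol.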